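What does this step do to its atoms, and how high is its barrier? Start from the structures as drawn, with an eye on the groups at the reacting atoms: `C[C:5](C(O)C[CH:3](C)N)=[O:8]>>C[C:5]1([OH:8])C(O)C[C:3]1(C)N`. What is called its class here: steps of two public data sets, computed anew, whose bonds form, break and change in order between the same elements and in the same pattern as this one's.

The reactant is an open chain that carries a ketone, a hydroxyl group and a primary amino group. C5 is the ketone carbon: it bears a methyl group, the double bond to O8, and a neighbouring carbon that holds the hydroxyl group. C3 stands at the other end of the chain. It bears a methyl group, the amino group, H3 and a methylene group. That methylene group is bonded to the hydroxyl-bearing carbon, and these two carbon atoms are all that lie between C3 and C5 along the chain. O8 carries no hydrogen in the reactant.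

Four bonds change in this step. C3-C5 forms, a new carbon-carbon bond between the amine-bearing carbon and the ketone carbon. C3-H3 breaks and O8-H3 forms: H3 goes from C3 to O8. C5-O8 drops to a single bond. At the saddle point the reacting atoms C3, H3, O8 and C5 form a ring of four atoms.

The product is a cyclobutane, with a new ring of four carbon atoms. On that ring, C5 now bears a methyl group and a new hydroxyl group, while C3 bears its methyl group and the amino group.

Barriers from the minimum at the reactant end of the path, in electronic energy, in the gas phase, on geometries optimised at B3LYP-D3(BJ)/def2-SVP. From M06-2X/def2-TZVP to ωB97M-V/def2-TZVP this step's barrier goes from 85.2 kcal/mol to 85.0 kcal/mol: by -0.2 kcal/mol. That move has a median of -0.4 kcal/mol in its class (95 steps computed alike) and runs from -1.8 kcal/mol to +0.6 kcal/mol in eight of ten: this step lies inside that span. Between M06-2X/def2-TZVP and ωB97M-V/def2-TZVP the class's median move is small, -0.4 kcal/mol: on a next step of this class computed alike it is the allowance that counts: 1.4 kcal/mol around the barrier at M06-2X/def2-TZVP with the median added, as in eight of ten or more of these steps. For this step too the sum came within the allowance: 84.8 kcal/mol, 0.2 kcal/mol from its barrier at ωB97M-V/def2-TZVP; with nothing added the two barriers lie 0.2 kcal/mol apart; this step is itself among the 95 steps counted.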